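`CO[C:9]([O:5][CH2:6][C:2](C#N)=[CH2:8])=[CH2:1]>>CO[C:9](=[O:5])[CH2:1][CH2:8][C:2](C#N)=[CH2:6]`

`CO[C:9]([O:5][CH2:6][C:2](Cl)=[CH2:8])=[CH2:1]>>CO[C:9](=[O:5])[CH2:1][CH2:8][C:2](Cl)=[CH2:6]`

Read from left to right, both reactions drawn here are of one class: each is a Claisen-type [3,3]-sigmatropic rearrangement of an allyl vinyl or allyl aryl ether, sulfide or amine.

Same in both reactions: the skeleton and the bond changes. Each reactant is an allyl vinyl ether in which O5 joins two units. On one side sits the vinyl unit: C9 is double-bonded to the methylene carbon C1 and carries a methoxy group. On the other side sits the allyl unit: the methylene carbon C6 is bonded to C2, and C2 is double-bonded to the methylene carbon C8. In the cyano member and the chloro member alike, C1-C8 forms and O5-C6 breaks. C9-O5 rises to a double bond, C6-C2 rises to a double bond, C1-C9 drops to a single bond, and C2-C8 drops to a single bond. The one change is the group on C2: the cyano member has a cyano group there, the chloro member a chloro group. That group sits next to the reacting atoms: C2 is bonded directly to C8, which gains a bond, and to C6, which loses one. Each product is a methyl ester: C9 holds O5 as its carbonyl oxygen, the methoxy group and C1. The chain runs on through C8 to C2, which keeps its group and is double-bonded to the methylene carbon C6.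

Either member's barrier starts from the reactant at its lowest located minimum; the geometries come from B3LYP-D3(BJ)/def2-SVP for both levels; which barrier is the lower is said only for gaps over 1.0 kcal/mol; every barrier below is an electronic energy in the gas phase. At B3LYP-D3(BJ)/def2-SVP one finds a barrier of 17.9 kcal/mol for the cyano member and of 21.3 kcal/mol for the chloro member, a gap of 3.4 kcal/mol with the cyano member as the lower. For the cyano member the barrier at ωB97M-V/def2-TZVP is 20.9 kcal/mol, for the chloro member it is 25.4 kcal/mol; between the two lies a gap of 4.5 kcal/mol, the cyano member being the lower. Set against B3LYP-D3(BJ)/def2-SVP, ωB97M-V/def2-TZVP moves the cyano member's barrier by +3.0 kcal/mol and the chloro member's by +4.1 kcal/mol; with its sign, as the chloro member's barrier less the cyano member's, the gap reads +3.4 kcal/mol and then +4.5 kcal/mol: a move of 1.1 kcal/mol. Over 1,459 counted pairs, made of 1,490 reactions of this class, a barrier's move has a median size of 6.2 kcal/mol, a gap's move one of 0.5 kcal/mol, and eight of ten gaps move by no more than 1.1 kcal/mol; 841 of the pairs have a gap that is called at B3LYP-D3(BJ)/def2-SVP: at ωB97M-V/def2-TZVP the order is kept in 701 of these, turned round in 2 and too close to call in 138; this pair is one of those counted. Turning to a further pair of the class, the gap at ωB97M-V/def2-TZVP is usually found within 1.1 kcal/mol of the gap at B3LYP-D3(BJ)/def2-SVP; a single barrier is another matter: its median move, 6.2 kcal/mol, is at least twice the gap's, 0.5 kcal/mol; what is counted is how the change of level carries through a pair, not the error of either level. For this pair the gap's move is 1.1 kcal/mol: within the 1.1 kcal/mol of eight in ten; the pair's order holds: the cyano member has the lower barrier at B3LYP-D3(BJ)/def2-SVP and at ωB97M-V/def2-TZVP.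

How often such an estimate holds was counted on some computed cases of the class; for further cases it may hold less often.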